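How far along its path does the saddle point of this step lie, and where does that stand among the steps of its class?

Start at the reacting atoms, as drawn. In the unsubstituted ketene `O=[C:4]=[CH2:3]`, C3 is a methylene end: it bears two hydrogens and has a double bond to C4. C4 is the central carbon of that ketene, doubly bonded to C3 on one side and to an unlabelled oxygen on the other, and it bears no hydrogen. In the chlorinated ketene `ClC=[C:5]=[O:9]`, C5 is the central carbon, doubly bonded to O9 and to an unlabelled carbon. That unlabelled carbon bears one hydrogen and the chlorine. The chlorine thus stands on the carbon next to C5 and on no reacting atom itself. O9 is the terminal oxygen and bears no other group.

The reaction as drawn is `O=[C:4]=[CH2:3].ClC=[C:5]=[O:9]>>O=[C:4]1[CH2:3]/[C:5](=C/Cl)[O:9]1`.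

The step drawn here, read from left to right, is a [2+2] cycloaddition of two ketenes to a 4-alkylidene beta-lactone (the diketene type).

Two bonds form. C3-C5 is a new bond, joining the methylene end of the one ketene to the central carbon of the other. C4-O9 is a new bond, joining the central carbon of the one ketene to the terminal oxygen of the other. C3-C4 drops to a single bond, and C5-O9 drops to a single bond. Each of C4 and C5 is drawn with two double bonds in the ketenes, and in the product `O=[C:4]1[CH2:3]/[C:5](=C/Cl)[O:9]1` each has one. C3 goes from three neighbours to four, and O9 goes from one neighbour to two.

The product holds a four-membered ring. Going round it from C3, one meets C4, O9 and C5, and then C3 again. C4 keeps its carbonyl oxygen outside the ring. C5 keeps its double bond to the chlorine-bearing carbon, which also lies outside the ring, and that carbon still bears its hydrogen. C3 keeps both hydrogens and stands between C4 and C5. The bond to chlorine stays as drawn, and so do the bonds to hydrogen.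

Energies are electronic, at B3LYP-D3(BJ)/def2-SVP in the gas phase, counted from the complex of the two partners; how far a bond has come means the share made of its change in Wiberg bond order between the path's two ends. The barrier comes to 17.2 kcal/mol, the reaction energy to -29.7 kcal/mol. At the saddle point C3-C5 measures 1.61 Å (bond order 0.76) and C4-O9 measures 2.40 Å (bond order 0.16). The 251 steps of its class, computed alike, have a median of 33% for how far the two forming bonds have come at the saddle point, and eight of ten lie between 26% and 44%; here it is 46% on the mean: this step lies over the upper end of that span. Halved at the median of their reaction energies, -30.8 kcal/mol, these steps show a median of 28% at the saddle points of the more downhill half and of 39% in the other half: in this class the bonds have come less far at the saddle points of the more downhill steps; this step is of the less downhill half. Its class beside two others computed alike, in the order of their median reaction energies; each gives that median and the median of how far the bonds have come at the saddle points: a Curtius rearrangement, 165 steps: -47.7 kcal/mol, 35%; this step's class, 251 steps: -30.8 kcal/mol, 33%; a retro-Diels-Alder loss of an alkyne from a 7-oxanorbornadiene to a furan, 90 steps: +11.2 kcal/mol, 60%. Of every 100 steps of this step's class 97 have the bond in C3-C5's place further along at the saddle point, 0 the one in C4-O9's place, and in 3 the two are level or no call can be made; in this step C3-C5 is the further along. At the more reliable ωB97M-V/def2-TZVP the median reaction energy for the Curtius rearrangement would be about -56 kcal/mol in place of -47.7 kcal/mol.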